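The question is how high the barrier of the step `CC[C:4]#[N+:8][CH-:5]/[C:3](C)=[N:2]/c1ccncc1>>CC[c:4]1[n:8][cH:5][c:3](C)[n:2]1-c1ccncc1` stands, and which different numbers can be quoted for that one saddle point. In the reactant, C4 carries an ethyl group and a triple bond to N8, which bears the formal positive charge. N8 is bonded to C5, a carbon with one hydrogen and the formal negative charge. C5 is bonded to C3, which carries a methyl group and a double bond to N2, and N2 carries a pyridyl group through one of its ring carbons. The new bond is C4-N2. The product holds a five-membered ring that bears the ethyl, methyl and pyridyl groups. As drawn, C5-C3 rises to a double bond, C3-N2 drops to a single bond, and C4-N8 drops from a triple to a double bond in the product.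

As drawn, from left to right, this step is a ring closure of a C-imidoyl nitrile ylide to an imidazole.

How high does the saddle point stand, and how does its height depend on the kind of energy and on the starting point of the count? What follows is electronic energy at ωB97M-V/def2-TZVP on geometries from B3LYP-D3(BJ)/def2-SVP in the gas phase, with each barrier counted from the reactant at its lowest located minimum, wherever nothing else is named. The ring closure meets a 0.8 kcal/mol barrier above the reactant at its lowest located minimum, in electronic energy at ωB97M-V/def2-TZVP//B3LYP-D3(BJ)/def2-SVP in the gas phase. The zero-point term comes next, and with it the calculation places a 0.7 kcal/mol barrier above the reactant at its lowest located minimum, in electronic energy with zero-point energy at ωB97M-V/def2-TZVP//B3LYP-D3(BJ)/def2-SVP in the gas phase. Enthalpy is the next kind of energy, and for the same saddle point the step shows a 0.1 kcal/mol barrier above the reactant at its lowest located minimum, in enthalpy at ωB97M-V/def2-TZVP//B3LYP-D3(BJ)/def2-SVP in the gas phase.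

The free energy of activation is the difference in free energy between the saddle point and the reactant, the quantity that enters the rate constant of a step. The harmonic treatment arrives at a 2.0 kcal/mol barrier above the reactant at its lowest located minimum, in free energy (harmonic, 1 atm) at ωB97M-V/def2-TZVP//B3LYP-D3(BJ)/def2-SVP in the gas phase. A further choice concerns the low vibrational modes, and here the saddle point lies at a 1.4 kcal/mol barrier above the reactant at its lowest located minimum, in free energy (low modes after Grimme, 1 atm) at ωB97M-V/def2-TZVP//B3LYP-D3(BJ)/def2-SVP in the gas phase. The standard state is the remaining choice. For the harmonic treatment, the change of standard state leads to a 2.0 kcal/mol barrier above the reactant at its lowest located minimum, in free energy (harmonic, 1 M) at ωB97M-V/def2-TZVP//B3LYP-D3(BJ)/def2-SVP in the gas phase. With the low modes treated, the same change leads to a 1.4 kcal/mol barrier above the reactant at its lowest located minimum, in free energy (low modes after Grimme, 1 M) at ωB97M-V/def2-TZVP//B3LYP-D3(BJ)/def2-SVP in the gas phase.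

The count has a starting point too. The reactant side is one molecule, and its lowest minimum has served as the zero up to here. The path also offers a zero of its own, which gives a 0.8 kcal/mol barrier above the minimum at the reactant end of the path, in electronic energy at ωB97M-V/def2-TZVP//B3LYP-D3(BJ)/def2-SVP in the gas phase.

Where does the step lead? The step ends with a -60.7 kcal/mol reaction energy between the minima at the two ends of the path, in electronic energy at ωB97M-V/def2-TZVP//B3LYP-D3(BJ)/def2-SVP in the gas phase. The calculation also holds a -53.5 kcal/mol reaction energy between the minima at the two ends of the path, in electronic energy at B3LYP-D3(BJ)/def2-SVP in the gas phase.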